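`C[C:2]#[N+:9][CH-:6][C:1](C1CCCC1)=[CH2:7]`

Which bonds have to be made and broken among C2, N9, C6, C1 and C7 in `C[C:2]#[N+:9][CH-:6][C:1](C1CCCC1)=[CH2:7]>>C[C:2]1=[N:9][CH:6]=[C:1](C2CCCC2)[CH2:7]1`? The step drawn here, read from left to right, is a 1,5-electrocyclisation of a C-vinyl nitrile ylide. The one bond to make is C2-C7, and the drawing shows no bond that breaks outright. In the reactant, C2 carries a methyl group and is triply bonded to N9, which bears the formal positive charge. N9 is joined by a single bond to C6, a carbon with one hydrogen and the formal negative charge. C6 is joined to C1, which carries the cyclopentyl group and a double bond to C7, a methylene end. C2-C7 forms, joining C2 to that methylene end. C1-C7 drops to a single bond, C6-C1 rises to a double bond, and C2-N9 goes from triple to double. Both formal charges are gone in the product, a neutral five-membered ring closed by the new bond, with the methylene C7 now between C2 and C1. Measured from the reactant at its lowest located minimum, the two barriers share one level, B3LYP-D3(BJ)/def2-SVP in the gas phase, which also gave geometries and harmonic frequencies; in this class one molecule passes through the saddle point. No vibration is ever at rest; what all of them keep at absolute zero is the zero-point energy, and its change enters the barrier. A correction of -0.6 kcal/mol leads from this step's barrier of 14.2 kcal/mol in electronic energy to 13.6 kcal/mol with zero-point energy. 73 of this class's steps give a median correction of -0.5 kcal/mol; their middle four fifths span -0.6 kcal/mol to -0.3 kcal/mol; the step told here lies at the lower end of that range. The rule to carry over: electronic barrier less 0.5 kcal/mol gives the barrier with zero-point energy, within 0.2 kcal/mol for at least four in five counted steps. Here: 13.7 kcal/mol with the median correction, 13.6 kcal/mol by the calculation: 0.1 kcal/mol apart, inside the margin.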